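`Fc1cccc([C:3]#[N+:4][O-:7])c1.FC(F)(F)[C:5]#[CH:1]>>Fc1cccc(-[c:3]2[n:4][o:7][cH:1][c:5]2C(F)(F)F)c1`

`Fc1cccc([C:3]#[N+:4][O-:7])c1.CO[C:5]#[CH:1]>>CO[c:5]1[c:3](-c2cccc(F)c2)[n:4][o:7][cH:1]1`

Each of the two reactions drawn here, read from left to right, is a 1,3-dipolar cycloaddition of a nitrile oxide to an alkyne.

Both reactions start from the same nitrile oxide, in which the chain C3, N4, O7 is attached through C3 to a benzene ring; that ring also carries a fluorine atom meta to the carbon bonded to C3. As drawn, C3 is triply bonded to N4, N4 bears a formal positive charge and O7 a formal negative charge. The partner in both reactions is a terminal alkyne, with C1 bearing a hydrogen atom and C5 bearing a substituent. Two bonds form, C3-C5 and O7-C1, and no bond breaks. C3-N4 and C5-C1, each drawn triple in the starting molecules, stand as double bonds in the product. C3, N4, O7, C1 and C5 close into a ring of five atoms, an isoxazole, in which N4 and O7 are neighbours and the fluorinated benzene ring stays on C3. The one change lies in the substituent on C5: the trifluoromethyl member has a trifluoromethyl group there, bonded through its carbon, and the methoxy member has a methoxy group, bonded through its oxygen. C5 is an atom that gains a bond, so the varied group stands directly on a reacting atom. In the products it stays on C5, the ring carbon between C3 and C1: the trifluoromethyl member gives `Fc1cccc(-c2nocc2C(F)(F)F)c1`, the methoxy member `COc1conc1-c1cccc(F)c1`.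

All barriers here come from one level, B3LYP-D3(BJ)/def2-SVP, in the gas phase; at 1.0 kcal/mol or less a gap counts as too close to call; the geometries come from B3LYP-D3(BJ)/def2-SVP for both kinds of energy, the harmonic frequencies from the same level; a barrier means, for both members, the height above the separated molecules; for the free energies every molecule counts as an ideal gas at 1 atm and 298.15 K; two freely moving molecules have become one body at the saddle point, which trades translation and rotation for vibration, and the free energy counts this trade where the electronic energy does not.

For the trifluoromethyl member the barrier in electronic energy is 7.2 kcal/mol, for the methoxy member it is 11.1 kcal/mol; the gap is 3.9 kcal/mol, and the lower barrier is the trifluoromethyl member's.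

In free energy the calculation gives 19.1 kcal/mol for the trifluoromethyl member and 23.6 kcal/mol for the methoxy member; the gap is 4.5 kcal/mol, and the lower barrier is the trifluoromethyl member's.

Going from electronic energy to free energy, the barrier of the trifluoromethyl member moves by +11.9 kcal/mol, that of the methoxy member by +12.5 kcal/mol; taken as the methoxy member's barrier less the trifluoromethyl member's, the gap is +3.9 kcal/mol in electronic energy and +4.5 kcal/mol in free energy, a move of 0.6 kcal/mol.

Over 182 counted pairs, made of 139 reactions of this class, by size, the median move is 12.2 kcal/mol for a barrier and 0.6 kcal/mol for a gap, and eight gaps of ten move by 1.2 kcal/mol or less; among the 99 pairs with a called gap in electronic energy the order is the same in free energy for 81, the other way round for 1 and too close to call for 17; the count takes in this pair too.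

For a further pair of this class, the gap in free energy is estimated as the gap in electronic energy, plus or minus 1.2 kcal/mol in eight cases of ten; a barrier by itself moves by 12.2 kcal/mol in the median, at least twice as far as a gap (0.6 kcal/mol); these numbers are on the change of the kind of energy alone, not on how true the harmonic treatment is.

With 0.6 kcal/mol, the move of this pair's gap lies within the allowance of 1.2 kcal/mol; the trifluoromethyl member has the lower barrier in electronic energy and in free energy alike: the order holds.

How often such an estimate holds was counted on some computed cases of the class; for further cases it may hold less often.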